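`C1CNCCC1n1n[c:7](cn1)[O-:6].c1c(ccc(c1)[CH2:2][Br:8])F`

A: The bonds at stake are O6-C2 and C2-Br8, in `C1CNCCC1n1n[c:7](cn1)[O-:6].c1c(ccc(c1)[CH2:2][Br:8])F>>Fc1ccc(cc1)[CH2:2][O:6][c:7]1nn(C2CCNCC2)nc1.[Br-:8]`. O6-C2 forms and C2-Br8 breaks.

B: What sits on the reacting atoms?

A: In the substrate, O6 carries the formal negative charge and is bonded to C7, a ring carbon. That ring has five atoms, three of them nitrogen, and its middle nitrogen bears a six-membered ring with one nitrogen of its own. In the fluorobenzyl bromide, C2 is a methylene carbon bonded to Br8 and to a benzene ring, with fluorine para to it.

B: So what kind of step is this?

A: The change drawn is a halide displacement at carbon by an aryloxide.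

B: Then the transition state. How long are O6-C2 and C2-Br8 there?

A: The optimised structure has O6-C2 of length 2.13 Å and C2-Br8 at 2.44 Å at the transition state.

B: What are the two outer values to set beside those?

A: The calculation shows a C2-Br8 separation of 1.98 Å at the path's start and O6-C2 at 1.44 Å in the path's last minimum.

B: Lengths alone say nothing about the bonding. What can be said of that?

A: Here, charges and Wiberg bond orders were taken from GFN2-xTB. The saddle point shows an O6-C2 bond order of 0.26 in the transition structure and a C2-Br8 bond order of 0.48.

B: And O6-C7, the bond right next to the reacting oxygen?

A: The same structure has an O6-C7 bond order of 1.30.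

B: Which partner gives electrons?

A: The substrate has given up charge at the transition state, and the fluorobenzyl bromide has taken up charge at the transition state.

B: That leaves the energy. How high is the barrier for this step?

A: Behind coordinates and energies stands OrbMol v2 (a neural network potential). On the energetics, barriers start from the partners' complex, as gas-phase free energy (298 K, 1 atm, low modes after Grimme), where nothing else is named. For this step the calculation puts a barrier of 11.2 kcal/mol. The barrier comes from a single starting conformer. The potential was built to copy ωB97M-V with def2-TZVPD.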